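`[CH:1]1=[CH:4][CH2:6][S:5][CH:3]=[CH:9]1>>[CH:1](/[CH:4]=[CH2:6])=[CH:9]/[CH:3]=[S:5]`

`N#Cc1ccc([C:1]2=[CH:4][CH2:6][S:5][CH:3]=[CH:9]2)cc1>>N#Cc1ccc(/[C:1]([CH:4]=[CH2:6])=[CH:9]/[CH:3]=[S:5])cc1`

The pair shown is made of two reactions of a single class: from left to right as drawn, a six-electron ring opening of a 2H-thiopyran, in which the bond from sulfur to the saturated ring carbon breaks, to an open-chain thiocarbonyl compound with a cis middle double bond each time.

The single change between the two structures is the group on C1: the hydrogen member carries a hydrogen atom there, and the 4-cyanophenyl member carries a 4-cyanophenyl group, a benzene ring bonded to C1 through the ring carbon opposite the cyano group. On the left-hand side of each reaction stands a six-membered ring of five carbon atoms and S5, with the saturated carbon C6 between C4 and S5. On the right-hand side stands an open chain running C6, C4, C1, C9, C3, S5, with a methylene end at C6 and a thiocarbonyl end at S5. In both members the S5-C6 bond is gone. The right-hand side has three double bonds that the left-hand side lacks: S5-C3 rises to a double bond, C6-C4 rises to a double bond, and C1-C9 rises to a double bond. C4-C1 drops to a single bond, and C9-C3 drops to a single bond. On each side the changed group stands directly on C1, an atom whose bonds change. C1 is linked to C6 through C4, and to S5 through C9 and C3.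

The same structures, those optimised at B3LYP-D3(BJ)/def2-SVP, are used at both levels; two reaction energies within 1.0 kcal/mol of each other are too close to call; otherwise the more negative one is named as the lower; both reaction energies are defined alike: the difference between the reactant and the product, each at its lowest located minimum, with the left-hand side subtracted; the four reaction energies are electronic energies, computed for the gas phase.

At B3LYP/def2-SVP the hydrogen member shows a reaction energy of 10.7 kcal/mol, the 4-cyanophenyl member one of 13.9 kcal/mol: the hydrogen member is lower in reaction energy by 3.2 kcal/mol.

At B3LYP-D3(BJ)/def2-SVP, 12.9 kcal/mol is computed as the reaction energy of the hydrogen member, 15.3 kcal/mol as that of the 4-cyanophenyl member; the two differ by 2.4 kcal/mol, with the hydrogen member the lower.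

The difference, the 4-cyanophenyl member's reaction energy less the hydrogen member's, is what a formal exchange would cost or give: the 4-cyanophenyl member's reaction forwards together with the hydrogen member's backwards.

As the level changes, the hydrogen member's reaction energy shifts by +2.2 kcal/mol, the 4-cyanophenyl member's by +1.4 kcal/mol; with its sign, the difference is +3.2 kcal/mol before and +2.4 kcal/mol after the change, 0.8 kcal/mol apart.

Within the class (263 counted pairs from 242 reactions), 0.3 kcal/mol is the median size of a difference's change, 3.0 kcal/mol that of a reaction energy's shift; in eight pairs out of ten the change is 1.5 kcal/mol or less; a lower member can be named at B3LYP/def2-SVP in 220 pairs: at B3LYP-D3(BJ)/def2-SVP the same member is lower in 215, the other in none, and the call is too close in 5; this pair was itself counted.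

Given a further pair from this class, the difference at B3LYP-D3(BJ)/def2-SVP can be put equal to the one at B3LYP/def2-SVP, a rule that is off by 1.5 kcal/mol or less eight times out of ten; of the 220 ranked pairs the ranking survives in 215; single reaction energies are shifted at least twice as much, 3.0 kcal/mol against 0.3 kcal/mol in the median; agreement between the two settings is counted; the accuracy of either level is a separate matter.

The rule, applied to this pair, misses by 0.8 kcal/mol, within the 1.5 kcal/mol allowed; the hydrogen member stays the lower member, at B3LYP/def2-SVP and at B3LYP-D3(BJ)/def2-SVP.

How often such an estimate holds was counted on some computed cases of the class; for further cases it may hold less often.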